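Question: for the step `CC(=O)[CH:2]=[N+:5]=[N-:1].C/[CH:3]=[N:7]/c1ccc(F)cc1>>CC(=O)[C@H:2]1[N:5]=[N:1][N:7](c2ccc(F)cc2)[C@H:3]1C`, where partner A is `CC(=O)[CH:2]=[N+:5]=[N-:1]`, which bears N1, C2 and N5, and partner B is `C/[CH:3]=[N:7]/c1ccc(F)cc1`, which bears C3 and N7, which bonds change, how far have they come at the transition state, and how high is the barrier?

In the calculation, partner A has the HOMO of partner A at -6.9 eV at B3LYP-D3(BJ)/def2-SVP and the LUMO of partner A at -2.2 eV at B3LYP-D3(BJ)/def2-SVP. Partner B has the HOMO of partner B at -6.2 eV at B3LYP-D3(BJ)/def2-SVP and the LUMO of partner B at -1.1 eV at B3LYP-D3(BJ)/def2-SVP. Which pairing of filled and empty frontier orbitals lies closer? The gap from the HOMO of partner A to the LUMO of partner B at B3LYP-D3(BJ)/def2-SVP, 5.8 eV, is larger than the gap from the HOMO of partner B to the LUMO of partner A at B3LYP-D3(BJ)/def2-SVP, 4.0 eV.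

As drawn, from left to right, this step is a 1,3-dipolar cycloaddition of a diazo compound to an imine.

Read off the structures, two bonds form, C2-C3 and N1-N7, and these close a ring of five atoms: C2, N5, N1, N7 and C3. C2-N5 drops to a single bond. C3-N7 drops to a single bond. C2 bears the carbonyl group, C3 bears a methyl group, and N7 bears the fluorophenyl ring. Which of the new bonds has come further at the saddle point, and where does that point lie between the two ends of the path?

The optimised structure has lengths of 1.99 Å for C2-C3 and 2.25 Å for N1-N7 at the transition state. For comparison, the ring closes with C2-C3 at 1.54 Å at the product end of the path and N1-N7 at 1.35 Å. Bond orders are Wiberg bond orders in the IAO basis and charges are IAO charges, at B3LYP-D3(BJ)/def2-SVP. The two forming bonds carry a C2-C3 bond order of 0.50 at the transition state and an N1-N7 bond order of 0.29. C2-C3 stands at 51% of its change in bond order, and N1-N7 stands at 25% of its change in bond order. At the transition state, N1-N7 is less advanced than C2-C3, and the step shows a synchronicity of 0.66 at the transition state. Where on the path does this place the saddle point? The transition state is early, and the path runs in one stage.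

What remains is the energy. Energies are given in electronic energy at ωB97M-V/def2-TZVP//B3LYP-D3(BJ)/def2-SVP in the gas phase and a barrier is counted from the complex of the two partners, unless something else is named. The climb comes out in the calculation as a 29.7 kcal/mol barrier at ωB97M-V/def2-TZVP//B3LYP-D3(BJ)/def2-SVP in the gas phase, in electronic energy, above the complex of the two partners. What does it cost to bend each partner into shape? The electronic distortion energy of partner A at B3LYP-D3(BJ)/def2-SVP in the gas phase, 28.0 kcal/mol, is larger than that of partner B, 13.0 kcal/mol. Set against that cost stands an electronic interaction energy of -22.0 kcal/mol between the two distorted partners at the transition state at B3LYP-D3(BJ)/def2-SVP in the gas phase. Where does the step end? The computed profile closes with a -12.5 kcal/mol reaction energy at ωB97M-V/def2-TZVP//B3LYP-D3(BJ)/def2-SVP in the gas phase, in electronic energy, between the minima at the two ends of the path.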